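How does propyne end up in a ring with this ketene, and how high is the climb?

Let us go slowly and start from the drawing: `CC[C:9](=[O:5])[CH:8]=[C:1]=[O:6].C[C:4]#[CH:2]>>CC[c:9]1[o:5][cH:2][c:4](C)[c:1](=[O:6])[cH:8]1`. In the ketene, C1 carries O6 in a cumulated chain and is joined to C8, which bears one hydrogen. C8 links C1 to C9, and C9 carries the ethyl group and the carbonyl oxygen O5. In propyne, C4 carries the methyl group and C2 the terminal hydrogen. Two bonds form, O5-C2 and C1-C4. The product as drawn holds a six-membered ring.

As drawn, from left to right, this step is a [4+2] cycloaddition of an alpha-oxoketene with an alkyne to a 4H-pyran-4-one.

Before any numbers, here is what a forecaster working from the structures expected. The forecaster reasoned that the ring would close in a single stage through one transition state, with no intermediate. It thought C1 should be a strongly electrophilic centre and O5 only a modest nucleophile. The forecaster expected C1-C4 to change before O5-C2 because the methyl group on C4 should push electron density into the triple bond. The forecaster judged that the stiff triple bond should make a poor partner, while the ketene should make an excellent one, and it guessed a barrier from that balance. The forecaster pictured one bond largely formed and the other only beginning at the transition state, which should then sit midway between the two ends.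

Now to the calculation. Energies are given in electronic energy at B3LYP-D3(BJ)/def2-SVP in the gas phase, unless something else is named, and a barrier is counted from the complex of the two partners. Bond orders are Wiberg bond orders in the IAO basis.

Watch O5-C2 and C1-C4 along the path: 26% into the stretch of the path in which the bonds change, the electronic energy at B3LYP-D3(BJ)/def2-SVP in the gas phase stands at 21.4 kcal/mol above the complex of the two partners; O5-C2 is 2.23 Å long (bond order 0.14), C1-C4 is 2.22 Å long (0.24).

Where does the transition state lie? The transition state lies at 33% of the stretch of the path in which the bonds change. As to its character, the blind forecast that the transition state would be central does not hold: judged by how far the bond changes have come at the transition state, 23% on average (under 40% early, over 60% late), the transition state is early; the per cent of the stretch says where it lies on the way, which is another measure.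

For the height of the climb the calculation gives a barrier in electronic energy above the complex of the two partners at ωB97M-V/def2-TZVP//B3LYP-D3(BJ)/def2-SVP in the gas phase that comes to 28.6 kcal/mol, beside a barrier in electronic energy above the complex of the two partners at B3LYP-D3(BJ)/def2-SVP in the gas phase that comes to 21.9 kcal/mol. The blind forecast of 24.0 kcal/mol for the barrier in electronic energy above the complex of the two partners at B3LYP-D3(BJ)/def2-SVP in the gas phase came out 2.1 kcal/mol too high.

Do C1-C4 and O5-C2 change together or one after the other? The blind forecast that C1-C4 would change before O5-C2 along the path has the numbers leaning in its favour: they put C1-C4 ahead, though not by enough on every measure for a firm call. As for the stretch as a whole, the forecast that the path would run in one stage holds: along the path the bonds change in one stage.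

Then look again at O5-C2 and C1-C4: 49% into the stretch of the path in which the bonds change, the electronic energy at B3LYP-D3(BJ)/def2-SVP in the gas phase stands at 17.3 kcal/mol above the complex of the two partners; O5-C2 is 2.05 Å long (bond order 0.40), C1-C4 is 1.93 Å long (0.55). On both sides of the transition state, the two bonds are thus more evenly advanced than in the forecaster's picture of one largely formed and the other only beginning.

At 49% of that stretch the path is not yet at its end: the energy there lies 74.5 kcal/mol above the minimum at the product end of the path. The calculation finds a reaction energy in electronic energy between the minima at the two ends of the path at B3LYP-D3(BJ)/def2-SVP in the gas phase that comes to -57.2 kcal/mol.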